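Question: for the ring closure `C[C:4](O/[C:5](C)=[CH:1]/N)=[O:6]>>C[C@:4]12O[C@@:5]1(C)[C@H:1](N)[O:6]2`, how did a forecast made from the structures alone compare with the calculation in barrier, in the two forming distances and in the position of the transition state?

The forecaster could see the reactant `C[C:4](=[O:6])O/[C:5](C)=[CH:1]/N`, the product `C[C@@:4]12[O:6][C@@H:1](N)[C@:5]1(C)O2`, the list of bonds that change, the level and the medium. It saw no number of the calculation. What the drawings show is plain enough. The reactant is an open chain in which an ester oxygen links the carbonyl carbon C4 to the alkene carbon C5. C4 bears a methyl group and the doubly bonded O6. C5 bears a methyl group and is doubly bonded to C1, and C1 carries the amino group. In the product C4-C5 forms and C1-O6 forms. C5-C1 drops to a single bond, and C4-O6 drops to a single bond. No bond breaks. The reacting atoms C4, C5, C1 and O6 make up a ring of four atoms. The ester oxygen stays joined to both C4 and C5 in the product.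

From these drawings the forecaster reasoned toward the energy by way of the product. The forecaster judged that the small fused skeleton of the product would lie high in energy above the open chain. It reasoned that a four-centre addition of a carbonyl group across an alkene should be orbitally disfavoured. A very high barrier was therefore expected. The forecaster argued that nothing would pull the reaction toward the product side, so the transition state should be late. With such a saddle point both forming bonds were expected to be short already. The forecaster thought that the tight geometry of the closure should bring the two distances close to one common value.

Now the calculation, geometry before energy. At the saddle point it gives C4-C5 at 1.58 Å and C1-O6 at 2.27 Å at the transition state. For reference, the same contacts end as C4-C5 at 1.46 Å at the product end of the path and C1-O6 at 1.49 Å. How far has each bond come? A convention is needed for that question: by bond order is meant the Wiberg bond order in the IAO basis, by charge the IAO charge, at B3LYP-D3(BJ)/def2-SVP. On that scale the bond order of C4-C5 at the transition state, 0.70, is larger than that of C1-O6, 0.19. Counted as progress, C4-C5 has covered 75% of the way to its product bond order at the transition state, and C1-O6 has covered 19% of the way to its product bond order. The average follows from the same scale: on average the two forming bonds stand at 47% of their change in bond order. As for the course of the whole event, along the path the bonds change in one stage, and along the path C1-O6 lags behind C4-C5. The charges at the oxygen end give O6 with a charge of -0.46 e at the reactant end of the path and then O6 with a charge of -0.64 e at the transition state.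

The energies come next, and they need their convention as well: barriers are counted from the minimum at the reactant end of the path; unless something else is named they are given in electronic energy, in the gas phase, at M06-2X/def2-TZVP//B3LYP-D3(BJ)/def2-SVP. The calculation gives a barrier of 58.1 kcal/mol in electronic energy above the minimum at the reactant end of the path at M06-2X/def2-TZVP//B3LYP-D3(BJ)/def2-SVP in the gas phase. For the step as a whole it gives a reaction energy of 31.6 kcal/mol in electronic energy between the minima at the two ends of the path at M06-2X/def2-TZVP//B3LYP-D3(BJ)/def2-SVP in the gas phase.

The verdicts can then be taken item by item. On the carbon-carbon distance: the blind forecast of 1.90 Å for C4-C5 at the transition state came out 0.32 Å too long. On the carbon-oxygen distance: the forecast of 1.95 Å for C1-O6 came out 0.32 Å too short. On the position of the saddle point along the path: the blind forecast that the transition state would be late does not hold: the transition state is central. On the height of the climb: the blind forecast of 62.0 kcal/mol for the barrier in electronic energy above the minimum at the reactant end of the path at M06-2X/def2-TZVP//B3LYP-D3(BJ)/def2-SVP in the gas phase came out 3.9 kcal/mol too high.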